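The step `C[C:6](C)([CH3:1])[CH2:9][O:7]N>>C[C:6](C)([O:7]N)[CH2:9][CH3:1]` asks for four bond changes: C6-C1 breaks and C9-O7 breaks, while C9-C1 forms and C6-O7 forms. The methyl carbon C1 moves from C6 to C9, and O7, with its nitrogen attached, moves from C9 to C6. C6 carries two other methyl groups on both sides of the arrow, and C9 is a methylene carbon in both structures.

Do the two groups trade places in a single motion, or does one leave before the other arrives? The path runs in one stage, and C1, C6, C9 and O7 form a ring of four atoms at the transition state.

How long are the four bonds at that point? The saddle point has 2.10 Å for C9-C1 and 2.30 Å for C6-O7 and 2.22 Å for C6-C1 and 2.04 Å for C9-O7 at the transition state. The bonds that break start out with a C6-C1 distance of 1.54 Å at the reactant end of the path and a C9-O7 distance of 1.42 Å. The bonds that form end with a C9-C1 distance of 1.53 Å at the product end of the path and a C6-O7 distance of 1.45 Å.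

By bond order is meant the Wiberg bond order in the IAO basis, by charge the IAO charge. How far has each of the four bonds come in those terms? On the breaking side, C6-C1 has covered 70% of the way to its product bond order at the transition state, and C9-O7 has covered 72% of the way to its product bond order. On the forming side, C9-C1 has covered 38% of the way to its product bond order, and C6-O7 has covered 16% of the way to its product bond order.

In what sequence do the changes run? Along the path C6-C1 changes before C6-O7, and along the path C6-O7 lags behind C9-O7.

Where does electron density collect while these bonds change? The departing oxygen O7 shows -0.33 e on O7 at the reactant end of the path against -0.56 e on O7 at the transition state. The migrating carbon C1 shows -0.38 e on C1 at the reactant end of the path against -0.50 e on C1 at the transition state. C6, the atom that receives O7, shows 0.05 e on C6 at the reactant end of the path against 0.22 e on C6 at the transition state.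

Where does this structure lie between reactant and product? On average the four forming and breaking bonds stand at 49% of their change in bond order, and this is a central transition state.

How high is the climb to reach it? For the energies, what follows is electronic energy at B3LYP-D3(BJ)/def2-SVP in the gas phase wherever nothing else is named, with each barrier counted from the minimum at the reactant end of the path. The calculation gives a barrier in electronic energy above the minimum at the reactant end of the path at B3LYP-D3(BJ)/def2-SVP in the gas phase that comes to 96.3 kcal/mol.

And where does the step end? The step closes with a reaction energy of -3.5 kcal/mol in electronic energy between the minima at the two ends of the path at B3LYP-D3(BJ)/def2-SVP in the gas phase.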